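What does exchanging a methoxymethyl group for a propanoyl group on the aryl ring of a nitrile sulfide do to the barrier of its ring closure with bromoacetylene?

In `COCc1ccc([C:5]#[N+:7][S-:2])cc1` the aryl ring sits on C5, the carbon end of the chain C5, N7, S2. In `[CH:6]#[C:8]Br` the bromine sits on C8 and the hydrogen on C6. The two bonds C5-C8 and S2-C6 form. The new ring of the product `COCc1ccc(-[c:5]2[n:7][s:2][cH:6][c:8]2Br)cc1` is five-membered. The methoxymethyl group of `COCc1ccc([C:5]#[N+:7][S-:2])cc1` and the propanoyl group of `CCC(=O)c1ccc([C:5]#[N+:7][S-:2])cc1` occupy the same para position of the aryl ring, several bonds away from C5: they stand on no atom that forms a bond, and next to none.

The forecaster thought the methoxymethyl group would do almost nothing either way. The forecaster expected the conjugated ketone of the propanoyl group to weaken the donation from the dipole to the alkyne. It reasoned that the same ketone would strengthen the reverse interaction and that the two effects would largely cancel. The forecaster reasoned that a para group would pass only a damped effect through the ring onto C5. The forecaster concluded that the propanoyl member would have very slightly the higher barrier, but that the two barriers would be effectively the same.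

For the energies, the level is ωB97M-V/def2-TZVP//B3LYP-D3(BJ)/def2-SVP in the gas phase and the energies are given in electronic energy, unless something else is named; a barrier is counted from the separated molecules. The blind forecast that the two barriers would come out about the same does not hold: the barrier in electronic energy above the separated molecules at ωB97M-V/def2-TZVP//B3LYP-D3(BJ)/def2-SVP in the gas phase for the methoxymethyl member, 11.0 kcal/mol, is lower than that for the propanoyl member, 12.2 kcal/mol. As for the size of the gap, the blind forecast of 0.6 kcal/mol for the gap between the two barriers in electronic energy above the separated molecules at ωB97M-V/def2-TZVP//B3LYP-D3(BJ)/def2-SVP in the gas phase came out 0.6 kcal/mol too small. Read from one member to the other, the barrier in electronic energy above the separated molecules at ωB97M-V/def2-TZVP//B3LYP-D3(BJ)/def2-SVP in the gas phase of the propanoyl member lies 1.2 kcal/mol above that of the methoxymethyl member.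

Now the two transition states, bond by bond. By bond order is meant the Wiberg bond order in the IAO basis, at B3LYP-D3(BJ)/def2-SVP. The aryl ring that carries the change sits on C5. The bond to ask about next is C5-C8, and then S2-C6. The two members are about the same in the C5-C8 distance, the S2-C6 distance, the share of its change in bond order that C5-C8 has made and the share of its change in bond order that S2-C6 has made, all at the transition state. Within each member, S2-C6 and C5-C8 are about equally far along at the transition state of the methoxymethyl member, and S2-C6 and C5-C8 are about equally far along at the transition state of the propanoyl member. As for the position on the path, the transition state is early in both members.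

At the end of the step, the reaction energy in electronic energy between the separate, relaxed molecules of the two sides at ωB97M-V/def2-TZVP//B3LYP-D3(BJ)/def2-SVP in the gas phase for the methoxymethyl member, -89.8 kcal/mol, is higher than that for the propanoyl member, -90.9 kcal/mol. For comparison, the barrier in electronic energy above the separated molecules at B3LYP-D3(BJ)/def2-SVP in the gas phase for the methoxymethyl member, 7.6 kcal/mol, is lower than that for the propanoyl member, 9.2 kcal/mol.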